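What does this ring-forming step cost, and is that one figure or several?

Start with the groups on the reacting atoms in `Br[C:6](=[CH2:9])[CH:8]=[O:5].C1CO[CH:7]=[CH:1]C1>>Br[C:6]1=[CH:8][O:5][C@@H:7]2OCCC[C@@H:1]2[CH2:9]1`. In one partner, `Br[C:6](=[CH2:9])[CH:8]=[O:5]`, C6 carries the bromine and stands between two unsaturated ends: the methylene carbon C9, double-bonded to C6, and the aldehyde carbon C8, double-bonded to O5. So four atoms in a row, C9, C6, C8 and O5, are linked by a double, a single and a double bond. The other partner, `C1CO[CH:7]=[CH:1]C1`, is a ring of six atoms that holds one oxygen and one carbon-carbon double bond, running from C7 to C1. C7 is bonded directly to the ring oxygen, and C1 is bonded to a ring methylene group. Each of these two atoms carries one hydrogen.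

Now set the two partners side by side. The ends of the chain are C9 and O5, and the atoms of the ring double bond are C1 and C7. In the product, `Br[C:6]1=[CH:8][O:5][C@@H:7]2OCCC[C@@H:1]2[CH2:9]1`, C9 is bonded to C1 and O5 is bonded to C7. So two bonds form, C9-C1 and O5-C7, and the drawing shows none breaking outright. The new ring of six atoms runs through C6, C8, O5, C7, C1 and C9, and it is fused to the old ring at C1 and C7. The bromine is still on C6, which now has its double bond to C8. At the transition state the reacting atoms form a ring of six atoms, and the calculation classes the arrangement as exo. The question left is what it costs to reach that saddle point.

Energies are electronic, at B3LYP-D3(BJ)/def2-SVP; the barrier is counted from the complex of the two partners; each number in a solvent rests on single points at the gas-phase geometries and is set against the gas phase; 0.5 kcal/mol or less counts as about the same. The saddle point in question lies on the path from the two partners to the fused product as drawn. The calculation assigns this step a barrier of 21.5 kcal/mol in the gas phase. With the conductor-like model, acetonitrile lowers the barrier by 4.1 kcal/mol; toluene lowers it by 2.1 kcal/mol. With SMD, acetonitrile lowers the barrier by 4.5 kcal/mol; toluene lowers it by 2.3 kcal/mol. The bromine on C6 and the ring oxygen on C7 keep their places throughout this step. The conductor-like model and SMD lie within 0.5 kcal/mol of each other in the barrier, for each solvent. The charges are IAO charges. The labelled atoms are C9, C6, C8 and O5 of the chain and C7 and C1 of the ring: at them C9-C1 and O5-C7 form, C6-C8 rises to a double bond, and C9-C6, C8-O5 and C1-C7 each drop to a single bond. At the transition state the labelled atoms bear 0.11 e more charge, signs aside, than at the reactant end of the path. Of every 100 steps computed alike whose labelled atoms bear over 0.10 e more charge, signs aside, at the transition state, acetonitrile in the conductor-like model lowers the barrier in 64, leaves it about the same in 20 and raises it in 16: this step is one of the 64 with the lower barrier; in SMD acetonitrile lowers this step's barrier.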